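`CC(=O)c1ccc([C:6](/[CH:5]=[CH:3]\[CH:4]=[CH2:1])=[CH2:2])cc1`

Right, what is drawn? C2 is a methylene end, and it hangs on C6. C6 also carries a benzene ring, and that ring bears an acetyl group para to C6. C1 is the other methylene end, and it hangs on C4. C3, C4 and C5 each carry one hydrogen and no other group. The chain runs C1, C4, C3, C5, C6, C2. I write the step down: `CC(=O)c1ccc([C:6](/[CH:5]=[CH:3]\[CH:4]=[CH2:1])=[CH2:2])cc1>>CC(=O)c1ccc([C:6]2=[CH:5][CH:3]=[CH:4][CH2:1][CH2:2]2)cc1`. C1-C2 forms. No bond breaks. C4-C3 rises to a double bond, and C5-C6 rises to a double bond. C1-C4, C3-C5 and C6-C2 each drop to a single bond. The product holds a new six-membered ring. C6 keeps its benzene ring. As drawn, from left to right, this step is a 6 pi electrocyclic ring closure.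

From the structures one would expect the two ends to swing together in a single concerted event, so the path should run in one stage through one transition state. The forecaster judged that the aryl group on an internal carbon should neither strongly raise nor strongly lower the barrier. It thought the acetyl group too remote to matter much. It expected a barrier close to that of the same closure with no aryl group, perhaps slightly lowered by the aryl group. The forecaster pictured a moderately downhill closure, so the transition state should stand central between open and closed forms.

Now I walk the path. Unless something else is named, barriers are counted from the minimum at the reactant end of the path and given in electronic energy, in the gas phase, at B3LYP-D3(BJ)/def2-SVP. By bond order is meant the Wiberg bond order in the IAO basis. The bond to watch is C1-C2. 1% into the stretch of the path in which the bonds change, the electronic energy at B3LYP-D3(BJ)/def2-SVP in the gas phase stands at 6.5 kcal/mol above the minimum at the reactant end of the path; C1-C2 is 2.84 Å long (bond order 0.06).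

Where does the transition state lie? The transition state lies at 50% of the stretch of the path in which the bonds change. On that position, the blind forecast that the transition state would be central holds: early or late is judged here by the bond order: the forming bond has come 41% of its way at the transition state (early under 40%, late over 60%), which makes it central; the place on the way, in per cent of the stretch, is a second measure. The blind forecast that the path would run in one stage holds: along the path the bonds change in one stage.

How high is the climb? The calculation gives a barrier of 23.2 kcal/mol above the minimum at the reactant end of the path, in electronic energy at ωB97M-V/def2-TZVP//B3LYP-D3(BJ)/def2-SVP in the gas phase. The path itself has a barrier of 18.6 kcal/mol above the minimum at the reactant end of the path, in electronic energy at B3LYP-D3(BJ)/def2-SVP in the gas phase. The blind forecast of 28.0 kcal/mol for the barrier in electronic energy above the minimum at the reactant end of the path at B3LYP-D3(BJ)/def2-SVP in the gas phase came out 9.4 kcal/mol too high.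

I turn back to C1-C2 beyond the top. 76% into the stretch of the path in which the bonds change, the electronic energy at B3LYP-D3(BJ)/def2-SVP in the gas phase stands at 8.1 kcal/mol above the minimum at the reactant end of the path; C1-C2 is 1.94 Å long (bond order 0.81). From the point at 76% of that stretch the energy has 35.4 kcal/mol yet to fall to the minimum at the product end of the path. The step carries a -27.3 kcal/mol reaction energy between the minima at the two ends of the path, in electronic energy at B3LYP-D3(BJ)/def2-SVP in the gas phase.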